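The bonds to account for in `C/C(C1OCCO1)=[C:9]1\[CH2:5][C:4](=O)[O:1]1>>CC(C1OCCO1)=[C:9]=[CH2:5].O=[C:4]=[O:1]` are C5-C4 and O1-C9: both break, and none forms. Note to self: the left side is one molecule, `C/C(=C1\CC(=O)O1)C1OCCO1`, and the right side is two, the allene `C=C=C(C)C1OCCO1` and carbon dioxide, `O=C=O`. The step drawn here, read from left to right, is a loss of carbon dioxide from a 4-alkylidene beta-lactone to an allene.

Start with the ring. In the reactant, O1, C4, C5 and C9 make up a four-membered ring. Walk around it: O1 is bonded to C4 and to C9, C4 to C5, and C5 to C9, which closes the ring back at O1. C4 is the carbonyl carbon, with its second oxygen outside the ring, so O1 and that oxygen both sit on C4 and the ring contains an ester link. C5 is a methylene between the carbonyl carbon and C9; it carries two hydrogens and nothing else beyond its ring bonds. C9 has no hydrogen. It is bonded to O1 and C5 in the ring, and outside the ring it has a double bond to an unlabelled carbon.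

That unlabelled carbon is where the substituents are. It bears a methyl group and a five-membered cyclic acetal, attached through the acetal carbon, the one between the two ring oxygens. Both groups therefore stand one carbon out from C9, and neither sits directly on a reacting atom.

Now the bookkeeping. Cut C5-C4 and O1-C9 and the ring opens in two places, so the molecule comes apart into two fragments. One holds C5, C9 and everything outside the ring on that side. There C5-C9 rises to a double bond, and C9 ends up with a double bond on each side: C5 is the methylene end of the allene, C9 is its central carbon, and the carbon bearing the methyl group and the acetal is its other end. The second fragment holds C4, O1 and the carbonyl oxygen. There C4-O1 rises to a double bond, which gives C4 two double bonds to oxygen: carbon dioxide. The double bond from C9 to the unlabelled carbon is drawn double on both sides, and the methyl group and the acetal ring are drawn the same on both sides.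

How far a bond has come means the share that it has made of its change in Wiberg bond order between the path's two ends; energies are electronic, at B3LYP-D3(BJ)/def2-SVP, in the gas phase, counted from the minimum at the reactant end of the path. 46.0 kcal/mol up to the saddle point, -7.0 kcal/mol from end to end of the path. The saddle point has C5-C4 at 1.73 Å (bond order 0.61) and O1-C9 at 2.23 Å (bond order 0.17). There the two breaking bonds have come 59% of their way on the mean; in its class, 60 steps computed alike, the median is 61% and eight of ten lie between 60% and 63%: this step lies at the lower edge of that span, within a point of its end. These steps split at their median reaction energy, -3.3 kcal/mol: the more downhill half has its saddle points at a median of 62%, the other half at 61%: within a point of each other: in this class the two halves do not part; this step is of the more downhill half. Its class beside two others computed alike, in the order of their median reaction energies; each gives that median and the median of how far the bonds have come at the saddle points: 88 steps of the kind an allylboration of an aldehyde: -35.9 kcal/mol, 38%; 64 steps of the kind a 1,3-dipolar cycloaddition of a diazo compound to a thiocarbonyl group: -21.1 kcal/mol, 32%; this step's own class, 60 steps: -3.3 kcal/mol, 61%. Over the steps of this step's class the bond in C5-C4's place is the further along at the saddle point in 0 of every 100, the one in O1-C9's place in 97; in 3 the two are level or no call can be made; in this step O1-C9 is the further along. In this step's class the bonds have come within 2 points of the class's median in eight of ten or more of the steps: so much to allow for on a next step of the class.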